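Where along the way from this azide and this alkyne to their ring does the top of the climb lie, and how high is it?

Let us start at the reactant end and read the two molecules as drawn. On one side stands the azide `COC(=O)[N:5]=[N+:1]=[N-:7]`, on the other the alkyne `c1coc(C[C:4]#[CH:8])n1`. The azide holds a chain of three nitrogens: N5 carries the ester group, N1 in the middle carries the formal plus charge, and N7 at the tip carries the formal minus charge. The alkyne has its triple bond between C4 and C8. C8 is the terminal carbon and bears a hydrogen. C4 bears the methylene group, and that methylene links to a ring. That ring has five atoms, among them one oxygen and one nitrogen. None of its bonds changes in the drawing.

Now set beside them the product `COC(=O)[n:5]1[n:1][n:7][cH:8][c:4]1Cc1ncco1`. Two bonds form, N5-C4 and N7-C8. The product holds a second ring of five atoms. Going round it we meet N5, N1, N7, C8 and C4. The ester group stays on N5, the methylene group stays on C4, and the hydrogen stays on C8. As drawn, from left to right, this step is a 1,3-dipolar cycloaddition of an azide to an alkyne.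

The numbers need their footing. Unless something else is named, an energy here is an electronic energy at B3LYP-D3(BJ)/def2-SVP in the gas phase and a barrier is counted from the complex of the two partners. Bond orders are Wiberg bond orders in the IAO basis.

Take the two pairs that have to join, N5 with C4 and N7 with C8, on the stretch of the path where the bonds change. In the calculation, at 4% of the stretch of the path in which the bonds change, the electronic energy at B3LYP-D3(BJ)/def2-SVP in the gas phase is 14.1 kcal/mol above the complex of the two partners, with N5-C4 at 2.46 Å (bond order 0.07), N7-C8 at 2.46 Å (0.09).

Where does the transition state lie? The transition state is reached at 31% of the stretch of the path in which the bonds change.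

How far have the two forming bonds come there, judged by their bond orders? The two forming bonds have made 23% of their change in bond order at the transition state, on average: by that measure (under 40% early, over 60% late) it is early; where it lies on the way, in per cent of the stretch, is another measure.

How high is it? The climb comes out as a barrier of 20.4 kcal/mol above the complex of the two partners, in electronic energy at B3LYP-D3(BJ)/def2-SVP in the gas phase. Beside it stands a barrier of 24.9 kcal/mol above the complex of the two partners, in electronic energy at ωB97M-V/def2-TZVP//B3LYP-D3(BJ)/def2-SVP in the gas phase.

The path has a single stage.

Now turn again to N5-C4 and N7-C8, the two bonds that close the new ring. On the computed path, at 97% of the stretch of the path in which the bonds change, the electronic energy at B3LYP-D3(BJ)/def2-SVP in the gas phase is 46.2 kcal/mol below the complex of the two partners, with N5-C4 at 1.51 Å (bond order 1.08), N7-C8 at 1.40 Å (1.23).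

The path goes on beyond the point at 97% of that stretch: the energy there is still 15.0 kcal/mol above the minimum at the product end of the path. The step has a reaction energy of -61.2 kcal/mol between the minima at the two ends of the path, in electronic energy at B3LYP-D3(BJ)/def2-SVP in the gas phase.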